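Start with the groups. In `C[n:8]1[n:4][n:3][c:6](-c2ccc(-c3cccc(F)c3)cc2)[n:1]1>>C[N-:8][N+:1]#[C:6]c1ccc(-c2cccc(F)c2)cc1.[N:4]#[N:3]`, N8 carries a methyl group and C6 carries a phenyl ring, whose para position holds a second phenyl ring with a fluorine meta to the link between the two rings. The step drawn here, read from left to right, is a loss of dinitrogen from a 2,5-disubstituted tetrazole to a nitrile imine.

The ring of the reactant has five atoms, four nitrogens and one carbon, and it runs N8, N4, N3, C6, N1 and back to N8. N4, N3 and N1 bear nothing beyond their ring neighbours. The two substituted ring atoms, N8 and C6, are not neighbours: N1 lies between them along one side of the ring, and the pair N4 and N3 lies between them along the other. As drawn, the reactant carries no formal charges.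

Reading across the arrow, two bonds break: C6-N3 and N8-N4. These are the two ring bonds that tie the pair N4 and N3 to the rest of the ring, so that pair leaves as one unit, still joined to each other. None of the bonds inside the methyl group or the biaryl unit changes as drawn.

The departing pair is dinitrogen, `[N:4]#[N:3]`, and N4-N3 is now a triple bond. The other three ring atoms remain as an open chain, `C[N-:8][N+:1]#[C:6]c1ccc(-c2cccc(F)c2)cc1`, with N8 and N1 still joined. C6 keeps its biaryl substituent and now has a triple bond to N1, N1 bears a formal plus charge, and N8 keeps its methyl group and bears a formal minus charge.

Geometries from B3LYP-D3(BJ)/def2-SVP; on them electronic energies in the gas phase, barriers from the reactant at its lowest located minimum. At B3LYP-D3(BJ)/def2-SVP this step's barrier is 44.0 kcal/mol, at ωB97M-V/def2-TZVP 52.0 kcal/mol: a move by +8.0 kcal/mol. Eight of ten of the 125 steps of its class computed alike show a move between +6.8 kcal/mol and +9.0 kcal/mol, with a median of +7.9 kcal/mol: this step lies inside that span. For a next step of this class computed alike: add the class's median to the barrier at B3LYP-D3(BJ)/def2-SVP and allow for 1.1 kcal/mol: so near the sum came to the barrier at ωB97M-V/def2-TZVP in eight of ten or more of these steps. Tried on this step: 51.9 kcal/mol expected, 52.0 kcal/mol found at ωB97M-V/def2-TZVP: off by 0.1 kcal/mol, inside the allowance.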